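`C[C@H:2]([O:9]N)[C@H:1]1C[O:6]1`

Ring of atoms first, for my own reference: at the saddle point the reacting atoms C1, O9, C2 and O6 form a ring of four atoms, in the step `C[C@H:2]([O:9]N)[C@H:1]1C[O:6]1>>C[C@H:2]1[O:6]C[C@@H:1]1[O:9]N`. This step is classed by the bonds that change in it: two carbon-oxygen bonds form and two carbon-oxygen bonds break; the other members are steps that start from one molecule, taken from two public data sets and computed anew, that share this pattern. In the steps of one class the same bonds change and the same ones share an atom; the members have at most 9 non-hydrogen atoms.

Start with the reactant. It holds one ring, an epoxide of three atoms: C1, O6 and a methylene carbon that carries no label and bears two hydrogens. C1 is the substituted ring carbon, and besides O6 and that methylene it bears one hydrogen and C2. C2 stands outside the ring and bears a methyl group, one hydrogen and O9. O9 bears an amino group, which gives C2 an aminooxy substituent. C1 and C2 are both drawn as stereocentres. O6 starts out between C1 and the methylene carbon, and O9 between C2 and nitrogen.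

Now the changes, where O6 and O9 trade carbons. C1-O6 breaks and C2-O6 forms; C2-O9 breaks and C1-O9 forms. New in the product is an oxetane, a four-membered ring of O6, C2, C1 and the methylene carbon. C2 now bears the ring oxygen O6 beside its methyl group, and C1 bears the aminooxy group through O9.

The two barriers told here count from the minimum at the reactant end of the path; in this class one molecule passes through the saddle point; all at B3LYP-D3(BJ)/def2-SVP in the gas phase, the geometries and harmonic frequencies too. At absolute zero the vibrations still hold energy, the zero-point energy; its change up to the saddle point corrects the electronic barrier. With zero-point energy the barrier of this step reads 68.6 kcal/mol, in electronic energy 71.3 kcal/mol: they differ by the correction, -2.7 kcal/mol. In the 127 steps counted for this class the median correction is -3.4 kcal/mol, four in five from -4.2 kcal/mol to -2.8 kcal/mol; this step's correction lies over that range. On a further step of the class take 3.4 kcal/mol off the electronic barrier and keep a margin of 0.8 kcal/mol: that held in at least four of five counted steps. For this step the median correction gives 67.9 kcal/mol, the computed barrier 68.6 kcal/mol: a gap of 0.7 kcal/mol, inside the margin; the margin is the longer of that range's two sides from the median, so a step beyond the end nearer the median can still lie inside it.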